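Five atoms make up the ring in which the bonds change at the saddle point of `COC(=O)C[N:5]=[N+:8]=[N-:4].CN(C)[CH:2]=[CH2:3]>>COC(=O)C[N:5]1[N:8]=[N:4][CH2:3][C@@H:2]1N(C)C`: N5, N8 and N4 of the azide, C2 and C3 of the alkene. As drawn, from left to right, this step is a 1,3-dipolar cycloaddition of an azide to an alkene. Reading the drawing, N5 carries the methylene group that bears the ester, C2 carries the dimethylamino group, and C3 is the unsubstituted end of the alkene. Two bonds form, N5-C2 and N4-C3. C2-C3 drops to a single bond, and so does N5-N8. The formal charges on the azide nitrogens are gone from the drawn product.

The saddle point and the minima on both sides were optimised at B3LYP-D3(BJ)/def2-SVP, and each further level is a single point on those structures. This discussion concerns that one saddle point and offers no ranking of levels. How high does the barrier stand at the level of the optimisation? What number does each single point return for the same structures? And does the reaction energy differ from level to level as well?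

For the starting figure, the level here is B3LYP-D3(BJ)/def2-SVP in the gas phase and the kind of energy electronic energy, save where another is named; a barrier is measured from the separated molecules. The calculation opens with a barrier in electronic energy above the separated molecules at B3LYP-D3(BJ)/def2-SVP in the gas phase that comes to 5.9 kcal/mol. The first single point yields a barrier in electronic energy above the separated molecules at B3LYP-D3(BJ)/def2-TZVP//B3LYP-D3(BJ)/def2-SVP in the gas phase that comes to 9.9 kcal/mol. A second, on the same saddle point, yields a barrier in electronic energy above the separated molecules at M06-2X/def2-TZVP//B3LYP-D3(BJ)/def2-SVP in the gas phase that comes to 15.7 kcal/mol. The third brings a barrier in electronic energy above the separated molecules at ωB97X-D/def2-TZVP//B3LYP-D3(BJ)/def2-SVP in the gas phase that comes to 14.3 kcal/mol.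

Now the reaction energies, taken in the same sequence. The optimised structures themselves give a reaction energy of -27.2 kcal/mol in electronic energy between the separate, relaxed molecules of the two sides at B3LYP-D3(BJ)/def2-SVP in the gas phase. From the first single point comes a reaction energy of -20.3 kcal/mol in electronic energy between the separate, relaxed molecules of the two sides at B3LYP-D3(BJ)/def2-TZVP//B3LYP-D3(BJ)/def2-SVP in the gas phase. The second brings a reaction energy of -27.2 kcal/mol in electronic energy between the separate, relaxed molecules of the two sides at M06-2X/def2-TZVP//B3LYP-D3(BJ)/def2-SVP in the gas phase. The third brings a reaction energy of -27.9 kcal/mol in electronic energy between the separate, relaxed molecules of the two sides at ωB97X-D/def2-TZVP//B3LYP-D3(BJ)/def2-SVP in the gas phase.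

What separates each single-point barrier from the barrier at the level of the optimisation? Taking the levels in the same sequence once again, from B3LYP-D3(BJ)/def2-SVP to B3LYP-D3(BJ)/def2-TZVP//B3LYP-D3(BJ)/def2-SVP the barrier, counted from the separated molecules, rises by 4.0 kcal/mol; both barriers are in electronic energy in the gas phase. For the second single point, from B3LYP-D3(BJ)/def2-SVP to M06-2X/def2-TZVP//B3LYP-D3(BJ)/def2-SVP the barrier, counted from the separated molecules, rises by 9.8 kcal/mol; both barriers are in electronic energy in the gas phase. For the third, from B3LYP-D3(BJ)/def2-SVP to ωB97X-D/def2-TZVP//B3LYP-D3(BJ)/def2-SVP the barrier, counted from the separated molecules, rises by 8.4 kcal/mol; both barriers are in electronic energy in the gas phase.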